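`O=[S:7]1(=O)[CH2:6][CH:3]=[CH:4][CH:9]=[C:2](c2ccoc2)[CH2:10]1`

Two bonds have to break, C6-S7 and C10-S7, in `O=[S:7]1(=O)[CH2:6][CH:3]=[CH:4][CH:9]=[C:2](c2ccoc2)[CH2:10]1>>O=[S:7]=O.c1cc([C:2](/[CH:9]=[CH:4]\[CH:3]=[CH2:6])=[CH2:10])co1`. As drawn, from left to right, this step is a cheletropic loss of sulfur dioxide from a 2,7-dihydrothiepine 1,1-dioxide to a hexa-1,3,5-triene whose middle double bond is cis along the chain. The reactant `O=[S:7]1(=O)[CH2:6][CH:3]=[CH:4][CH:9]=[C:2](c2ccoc2)[CH2:10]1` is a seven-membered ring of S7, C6, C3, C4, C9, C2 and C10. S7 bears two oxo oxygens and is bonded to the methylene carbons C6 and C10. The ring holds two carbon-carbon double bonds, C3-C4 and C9-C2, joined through the single bond C4-C9. C3, C4 and C9 each bear one hydrogen, and C2 bears a furan ring, attached through a beta carbon of the furan. S7 departs as `O=S=O`, bonded to its two oxygens alone. In the organic product `[CH2:6]=[CH:3]/[CH:4]=[CH:9]\[C:2](=[CH2:10])c1ccoc1`, C6-C3, C4-C9 and C2-C10 each rise to a double bond, while C3-C4 and C9-C2 each drop to a single bond. C6 and C10 become the methylene ends of an open chain of six carbons. On geometries from B3LYP-D3(BJ)/def2-SVP throughout: electronic energies in the gas phase, with barriers from the reactant at its lowest located minimum. At B3LYP/def2-SVP this step's barrier is 19.3 kcal/mol, at B3LYP-D3(BJ)/def2-SVP 20.4 kcal/mol: a move by +1.1 kcal/mol. Of its class 137 steps are computed alike: for them that move has a median of +1.6 kcal/mol, and eight of ten lie between +0.9 kcal/mol and +1.8 kcal/mol: this step lies inside that span. The class's median added to the barrier at B3LYP/def2-SVP estimates the barrier at B3LYP-D3(BJ)/def2-SVP for a next step computed alike, 0.7 kcal/mol being the allowance: of the steps counted, eight of ten or more bear that out. Left as they are, this step's two barriers are 1.1 kcal/mol apart; the class's median added gives a sum of 20.9 kcal/mol, 0.5 kcal/mol away: within the allowance. The 137 steps counted include this step. This step's barrier is better taken from ωB97M-V/def2-TZVP, which on the same geometries gives 37.3 kcal/mol.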